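Note to self on one saddle point and its many barriers. The step as drawn: `Cl[C:8]#[N+:6][N-:2]c1ccccc1.C1C[C:9](=[O:3])C1>>Cl[C:8]1=[N:6][N:2](c2ccccc2)[C:9]2(CCC2)[O:3]1`. Chlorine sits on C8, a phenyl ring sits on N2, and N6 stands between them with the formal plus charge, the formal minus being on N2. On the other side, C9 is the carbonyl carbon of a four-membered ring, with O3 as its oxygen and two ring methylene groups as its neighbours. Two bonds form, C8-O3 and N2-C9. O3-C9 drops to a single bond, and C8-N6 drops from a triple to a double bond. The product as drawn carries a five-membered ring spiro-joined to the four-membered ring. The step drawn here, read from left to right, is a 1,3-dipolar cycloaddition of a nitrile imine to a carbonyl group.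

How high is the barrier of this step? Which kind of energy is being quoted, and from which zero is it counted? When the kind and the zero change, how far does the number move?

What follows is electronic energy at ωB97M-V/def2-TZVP on geometries from B3LYP-D3(BJ)/def2-SVP in the gas phase wherever nothing else is named, with each barrier counted from the separated molecules. The calculation puts the step at a 6.6 kcal/mol barrier in electronic energy above the separated molecules at ωB97M-V/def2-TZVP//B3LYP-D3(BJ)/def2-SVP in the gas phase.

Now the ladder of energy kinds, with the same saddle point and the same zero. With zero-point energy included, the step stands at a 7.9 kcal/mol barrier in electronic energy with zero-point energy above the separated molecules at ωB97M-V/def2-TZVP//B3LYP-D3(BJ)/def2-SVP in the gas phase. Enthalpy is the next rung, and there the step has a 7.3 kcal/mol barrier in enthalpy above the separated molecules at ωB97M-V/def2-TZVP//B3LYP-D3(BJ)/def2-SVP in the gas phase. The free-energy rung, harmonic, gives a 21.4 kcal/mol barrier in free energy (harmonic, 1 atm) above the separated molecules at ωB97M-V/def2-TZVP//B3LYP-D3(BJ)/def2-SVP in the gas phase. With the low modes after Grimme, the computed value is a 21.6 kcal/mol barrier in free energy (low modes after Grimme, 1 atm) above the separated molecules at ωB97M-V/def2-TZVP//B3LYP-D3(BJ)/def2-SVP in the gas phase.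

A standard state says at which reference concentration or pressure each species' free energy is counted; for dissolved species that reference is a fixed molar concentration. Moving the harmonic free energy to that reference gives a 19.5 kcal/mol barrier in free energy (harmonic, 1 M) above the separated molecules at ωB97M-V/def2-TZVP//B3LYP-D3(BJ)/def2-SVP in the gas phase. With the low modes after Grimme at that reference, the step has a 19.7 kcal/mol barrier in free energy (low modes after Grimme, 1 M) above the separated molecules at ωB97M-V/def2-TZVP//B3LYP-D3(BJ)/def2-SVP in the gas phase.

Now the other zero. Everything up to here counts from the separated molecules. The two partners also form a complex at the reactant end of the path, a minimum of its own. From that complex the step has a 14.0 kcal/mol barrier in electronic energy above the complex of the two partners at ωB97M-V/def2-TZVP//B3LYP-D3(BJ)/def2-SVP in the gas phase. The free-energy count from the complex gives a 16.1 kcal/mol barrier in free energy (harmonic, 1 atm) above the complex of the two partners at ωB97M-V/def2-TZVP//B3LYP-D3(BJ)/def2-SVP in the gas phase. How far apart do the two zeros lie? Counted from the complex of the two partners the barrier in electronic energy at B3LYP-D3(BJ)/def2-SVP in the gas phase is 9.5 kcal/mol higher than counted from the separated molecules. Keep basis-set superposition in mind: with a double-zeta basis, partners that sit close use each other's basis functions, so the complex and the saddle point both come out a few kcal/mol too low relative to the separated molecules.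

Where does the step lead? The path shows a -42.2 kcal/mol reaction energy in electronic energy between the minima at the two ends of the path at B3LYP-D3(BJ)/def2-SVP in the gas phase. The step has a -50.4 kcal/mol reaction energy in electronic energy between the minima at the two ends of the path at ωB97M-V/def2-TZVP//B3LYP-D3(BJ)/def2-SVP in the gas phase.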